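What does the reaction energy of this step come to once it is corrected, and what margin do I keep for a further step of the same class?

Let us read the groups off the drawing: `C[C:10](=[CH:4][CH-:5][N+:2](c1ccc(Cl)cc1)=[CH2:6])[CH3:8]>>C[C:10](/[CH:4]=[CH:5]\[N:2](c1ccc(Cl)cc1)[CH3:6])=[CH2:8]`.

The step drawn here, read from left to right, is a [1,6] shift of hydrogen from a methyl group, cis to the dipole on the far carbon of the vinyl group, to the methylene end of a vinyl azomethine ylide, giving an N-methyl-1-aminodiene.

On the left stands a single molecule, neutral overall, with two formal charges: a positive one on N2 and a negative one on C5. The atom that receives the hydrogen, C6, is the methylene end of the ylide, and its neighbour N2 carries a chlorophenyl ring, with the chlorine para to N2. The atom that gives up the hydrogen, C8, is the carbon of a methyl group on C10, and C10 bears a second methyl group, which has no label.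

On the right stands a single molecule with no formal charges. The new bond is H8-C6, which makes C6 the methyl group on N2. The bond H8-C8 breaks, which leaves C8 as a terminal methylene carbon. C8-C10 rises to a double bond, and C4-C5 rises to a double bond. C10-C4 drops to a single bond, and N2-C6 drops to a single bond. The new double bond C4-C5 is drawn cis, with N2 and C10 on the same side of it.

Geometries, harmonic frequencies and energies are all computed at B3LYP-D3(BJ)/def2-SVP in the gas phase; the two reaction energies told here are taken between the reactant and the product, each at its lowest located minimum, as the product side's energy less the reactant side's; in this class one molecule becomes another. The electronic reaction energy of this step, -24.7 kcal/mol, becomes -23.0 kcal/mol with zero-point energy: the correction amounts to +1.7 kcal/mol. Zero-point energy is what vibrations hold even at absolute zero, and the correction is its change from the reactant side to the product side; as many molecules leave as entered, and what changes is how stiff the vibrations are. Taking every class together, over 17,607 computed steps in which one molecule becomes another, none larger than 26 non-hydrogen atoms, the median of the corrections is 0.0 kcal/mol and four in five fall between -0.9 kcal/mol and +1.9 kcal/mol; without a class to go by, the rule by the count of molecules gives the estimate: the electronic reaction energy itself, with a margin of 1.9 kcal/mol. Among 127 counted steps of this class the median correction is +1.0 kcal/mol; +0.6 kcal/mol to +1.6 kcal/mol holds four in five; this step's own correction lies over that range. On a further step of the class the estimate of the reaction energy with zero-point energy is its electronic reaction energy plus 1.0 kcal/mol, with a margin of 0.6 kcal/mol, that range's farthest reach from its median, which covers at least four in five of the counted steps; both margins are on the correction between the two kinds of energy, neither on the level's own error; the class's margin, 0.6 kcal/mol, is more than half of its median correction's 1.0 kcal/mol: the class's rule tells the sign of the correction rather than its size. Worked on this step, the rule by the count of molecules keeps -24.7 kcal/mol; the calculation has -23.0 kcal/mol; the two lie 1.7 kcal/mol apart, inside the count's margin of 1.9 kcal/mol. With the class's median instead, -24.7 kcal/mol plus 1.0 kcal/mol makes -23.7 kcal/mol, 0.7 kcal/mol away from the computed -23.0 kcal/mol, outside the class's margin of 0.6 kcal/mol; the nearer estimate is the class's.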